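Start with what is drawn: `C[Se@:5]([CH2:9][C:4](F)=[CH2:1])=[O:8]>>C[Se:5][O:8][CH2:1][C:4](F)=[CH2:9]`. Se5 carries a methyl group and O8, and its third neighbour is the methylene carbon C9. C9 is joined to C4, the carbon bearing fluorine, and C4 is double-bonded to the methylene end C1. On the right, O8 is bonded to C1, and Se5 holds only the methyl group and O8. What has to change? C1-O8 forms, C9-Se5 breaks, C4-C9 rises to a double bond, C1-C4 drops to a single bond, and Se5-O8 drops to a single bond.

As drawn, from left to right, this step is a [2,3]-sigmatropic rearrangement of an allylic sulfoxide or selenoxide (the Mislow-Evans type).

At the saddle point the reacting atoms Se5, O8, C1, C4 and C9 form a ring of five atoms. That saddle point and the minima on both sides were optimised at B3LYP-D3(BJ)/def2-SVP, and every other level used below is a single point on those structures. A sceptic has two things to ask. How high is the barrier at the level of the optimisation? And what do other levels return for this same saddle point?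

The level is B3LYP-D3(BJ)/def2-SVP in the gas phase, the energies are given in electronic energy and a barrier is counted from the reactant at its lowest located minimum, unless something else is named. On that footing the calculation finds a barrier of 10.3 kcal/mol in electronic energy above the reactant at its lowest located minimum at B3LYP-D3(BJ)/def2-SVP in the gas phase.

Is one number enough? The first single point returns a barrier of 10.8 kcal/mol in electronic energy above the reactant at its lowest located minimum at B3LYP/def2-SVP//B3LYP-D3(BJ)/def2-SVP in the gas phase. The second yields a barrier of 10.2 kcal/mol in electronic energy above the reactant at its lowest located minimum at B3LYP-D3(BJ)/6-31G(d)//B3LYP-D3(BJ)/def2-SVP in the gas phase. What does another functional on that same basis set give? The answer is a barrier of 15.9 kcal/mol in electronic energy above the reactant at its lowest located minimum at M06-2X/6-31G(d)//B3LYP-D3(BJ)/def2-SVP in the gas phase. The remaining single point, with its own functional and its own basis set, yields a barrier of 20.4 kcal/mol in electronic energy above the reactant at its lowest located minimum at ωB97X-D/def2-TZVP//B3LYP-D3(BJ)/def2-SVP in the gas phase.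

How does the product stand against the reactant at each of these levels? The level of the optimisation has a reaction energy of -17.6 kcal/mol in electronic energy between the reactant and the product, each at its lowest located minimum at B3LYP-D3(BJ)/def2-SVP in the gas phase. The first single point has a reaction energy of -18.8 kcal/mol in electronic energy between the reactant and the product, each at its lowest located minimum at B3LYP/def2-SVP//B3LYP-D3(BJ)/def2-SVP in the gas phase. Next comes a reaction energy of -17.3 kcal/mol in electronic energy between the reactant and the product, each at its lowest located minimum at B3LYP-D3(BJ)/6-31G(d)//B3LYP-D3(BJ)/def2-SVP in the gas phase. The third single point has a reaction energy of -22.4 kcal/mol in electronic energy between the reactant and the product, each at its lowest located minimum at M06-2X/6-31G(d)//B3LYP-D3(BJ)/def2-SVP in the gas phase. The remaining one has a reaction energy of -12.2 kcal/mol in electronic energy between the reactant and the product, each at its lowest located minimum at ωB97X-D/def2-TZVP//B3LYP-D3(BJ)/def2-SVP in the gas phase.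

What remains to be known is the size of each shift in the barrier, level by level, in the same order. For the first single point, from B3LYP-D3(BJ)/def2-SVP to B3LYP/def2-SVP//B3LYP-D3(BJ)/def2-SVP the barrier, counted from the reactant at its lowest located minimum, moves by 0.5 kcal/mol: the two values count as about the same; both barriers are in electronic energy in the gas phase. For the second, from B3LYP-D3(BJ)/def2-SVP to B3LYP-D3(BJ)/6-31G(d)//B3LYP-D3(BJ)/def2-SVP the barrier, counted from the reactant at its lowest located minimum, moves by 0.1 kcal/mol: the two values count as about the same; both barriers are in electronic energy in the gas phase. For the third, from B3LYP-D3(BJ)/def2-SVP to M06-2X/6-31G(d)//B3LYP-D3(BJ)/def2-SVP the barrier, counted from the reactant at its lowest located minimum, rises by 5.6 kcal/mol; both barriers are in electronic energy in the gas phase. For the remaining one, from B3LYP-D3(BJ)/def2-SVP to ωB97X-D/def2-TZVP//B3LYP-D3(BJ)/def2-SVP the barrier, counted from the reactant at its lowest located minimum, rises by 10.1 kcal/mol; both barriers are in electronic energy in the gas phase.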